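`COC(=O)[c:4]1nc[cH:9][n:5][n:7]1.Br[C:3]#[CH:6]`

The ester group sits on C4 of the six-membered ring of `COC(=O)[c:4]1nc[cH:9][n:5][n:7]1`, with N7 and an unlabelled ring nitrogen as its two ring neighbours; C9 bears a hydrogen and has N5 beside it. In `[CH:6]#[C:3]Br`, C3 bears the bromine and C6 a hydrogen, and these two carbons share a triple bond. The reaction as drawn is `COC(=O)[c:4]1nc[cH:9][n:5][n:7]1.Br[C:3]#[CH:6]>>COC(=O)[c:4]1nc[cH:9][c:3](Br)[cH:6]1.[N:5]#[N:7]`. As drawn, from left to right, this step is a Diels-Alder reaction of a triazine or pyridazine with an alkyne in which dinitrogen leaves in the same kinetic step. From the saddle point the path followed at this level leads down to the aromatic ring and dinitrogen and passes the bicyclic adduct's geometry without stopping at a minimum.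

Where do the two molecules join? C4 and C9 stand opposite each other in the ring of the first molecule. C4-C6 forms and C9-C3 forms, so the two alkyne carbons bridge that ring.

What leaves? C4-N7 breaks and N5-C9 breaks. N5 and N7 stay bonded to each other and depart as `N#N`.

What is new in the product? `COC(=O)[c:4]1[cH:6][c:3](Br)[cH:9]cn1` has a new six-membered ring with one nitrogen, in which C3 and C6 stand where N5 and N7 stood. C4 bears the ester group and has C6 as a neighbour; C9 has C3 as a neighbour, and C3 bears the bromine.

Both barriers count from the separated molecules, at B3LYP-D3(BJ)/def2-SVP in the gas phase, with geometries and harmonic frequencies of that level; in this class two molecules meet at the saddle point. A barrier with zero-point energy is the electronic barrier plus the change in the energy that vibrations retain at absolute zero. This step shows 18.2 kcal/mol as electronic barrier and 18.8 kcal/mol with zero-point energy, hence a correction of +0.6 kcal/mol. Counted over 296 of the class's steps, the correction has a median of +0.8 kcal/mol; the middle four fifths reach from +0.5 kcal/mol to +1.1 kcal/mol; the step told here lies inside that range. The rule to carry over: electronic barrier plus 0.8 kcal/mol gives the barrier with zero-point energy, within 0.3 kcal/mol for at least four in five counted steps. Checked on this step itself: 19.0 kcal/mol from the rule, 18.8 kcal/mol from the calculation, a distance of 0.2 kcal/mol, inside the margin.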